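`CO[C:5]1([OH:4])C[CH:2]1C.O=[C:6]=[NH:9]`

A methoxy group and a hydroxyl group share C5 of the cyclopropane, a methyl group and one hydrogen sit on the neighbouring C2, and the reaction as drawn is `CO[C:5]1([OH:4])C[CH:2]1C.O=[C:6]=[NH:9]>>CO[C:5](C[CH:2](C)[C:6](=O)[NH2:9])=[O:4]`. A class means here the same pattern of bonds that form, break or change their order, between the same elements; its members are steps of two public data sets, computed anew.

One molecule, `CO[C:5]1([OH:4])C[CH:2]1C`, has a three-membered ring of carbon atoms: C5, C2 and one methylene carbon. C5 carries no hydrogen; its two oxygens are the methoxy oxygen and O4, and O4 bears H4. C2 is bonded directly to C5 and to the methylene carbon. The other molecule, `[NH:9]=[C:6]=O`, is isocyanic acid. Its C6 stands between a terminal oxygen and N9, doubly bonded to each, and N9 bears one hydrogen. No formal charge is drawn on any atom of either molecule.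

Two bonds form and two break in this one step. C2-C6 forms, joining the two molecules, and C2-C5 breaks, which opens the three-membered ring. O4-H4 breaks and N9-H4 forms. C5-O4 rises to a double bond, and C6-N9 drops to a single bond. At the saddle point the reacting atoms form a ring of six atoms, running C2, C6, N9, H4, O4, C5 and back to C2. The methoxy group on C5 and the terminal oxygen on C6 stand outside that ring.

The product, `CO[C:5](=[O:4])C[CH:2](C)[C:6]([NH2:9])=O`, is an open chain with a methyl ester at C5 and a primary amide at C6, whose N9 bears the former H4 beside its original hydrogen. The methylene carbon links C5 to C2, and C2 keeps its methyl group.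

On geometries from B3LYP-D3(BJ)/def2-SVP throughout: electronic energies in the gas phase, with barriers from the separated molecules. Between B3LYP/def2-SVP and B3LYP-D3(BJ)/def2-SVP this step's barrier moves by -7.0 kcal/mol: from 33.7 kcal/mol to 26.7 kcal/mol. For that change the class's median is -6.7 kcal/mol over 130 steps computed alike; eight of ten lie between -8.1 kcal/mol and -5.5 kcal/mol; this step lies inside that span. For a next step of this class computed alike: add the class's median to the barrier at B3LYP/def2-SVP and allow for 1.4 kcal/mol: in eight of ten or more of these steps the sum lay that near the barrier at B3LYP-D3(BJ)/def2-SVP. On this step itself 33.7 kcal/mol with the median added gives 27.0 kcal/mol, 0.3 kcal/mol from the 26.7 kcal/mol at B3LYP-D3(BJ)/def2-SVP: within that allowance; without the median added the miss is 7.0 kcal/mol; this step is itself among the 130 steps counted.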